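`Cc1ccc([C:2](=[O:7])[SiH3:5])cc1`

Si5-O7 has to form and Si5-C2 has to break on the way through `Cc1ccc([C:2](=[O:7])[SiH3:5])cc1>>Cc1ccc([C:2][O:7][SiH3:5])cc1`. As drawn, from left to right, this step is a 1,2-shift of silicon from carbon to oxygen in an acylsilane. Reading the two sides as a chemist reads any drawing, C2 starts with three neighbours: a ring carbon, O7 and Si5. On the right it keeps just two, the ring carbon and O7. O7 starts with C2 alone and ends between C2 and Si5. C2-O7 drops to a single bond. The silyl group keeps its three hydrogens, and the ring with its methyl group stays as drawn on both sides.

How high is the saddle point between these two structures? Does that height change with the kind of energy quoted? From which point is it counted?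

For the numbers, the level is ωB97M-V/def2-TZVP//B3LYP-D3(BJ)/def2-SVP in the gas phase and the energies are given in electronic energy, unless something else is named; a barrier is counted from the reactant at its lowest located minimum. The bare electronic energy comes first, and the step has a 27.9 kcal/mol barrier in electronic energy above the reactant at its lowest located minimum at ωB97M-V/def2-TZVP//B3LYP-D3(BJ)/def2-SVP in the gas phase. Next on the ladder stands a 27.5 kcal/mol barrier in electronic energy with zero-point energy above the reactant at its lowest located minimum at ωB97M-V/def2-TZVP//B3LYP-D3(BJ)/def2-SVP in the gas phase.

Then comes the quantity many chemists quote from a heat balance. The enthalpy of activation is the heat the molecules have to take up at constant pressure to pass from the starting structure to the saddle point. For this step the calculation arrives at a 27.0 kcal/mol barrier in enthalpy above the reactant at its lowest located minimum at ωB97M-V/def2-TZVP//B3LYP-D3(BJ)/def2-SVP in the gas phase.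

Free energy is the next rung, and here the step shows a 28.4 kcal/mol barrier in free energy (harmonic, 1 atm) above the reactant at its lowest located minimum at ωB97M-V/def2-TZVP//B3LYP-D3(BJ)/def2-SVP in the gas phase. Going from electronic energy to free energy (harmonic, 1 atm) at B3LYP-D3(BJ)/def2-SVP in the gas phase moves the barrier, counted from the reactant at its lowest located minimum, by 0.5 kcal/mol, which counts as about the same. A second treatment of the low modes gives a 28.1 kcal/mol barrier in free energy (low modes after Grimme, 1 atm) above the reactant at its lowest located minimum at ωB97M-V/def2-TZVP//B3LYP-D3(BJ)/def2-SVP in the gas phase. The standard state is the last switch on this list. The harmonic treatment then stands at a 28.4 kcal/mol barrier in free energy (harmonic, 1 M) above the reactant at its lowest located minimum at ωB97M-V/def2-TZVP//B3LYP-D3(BJ)/def2-SVP in the gas phase. The other treatment stands at a 28.1 kcal/mol barrier in free energy (low modes after Grimme, 1 M) above the reactant at its lowest located minimum at ωB97M-V/def2-TZVP//B3LYP-D3(BJ)/def2-SVP in the gas phase.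

Now the starting point of the count. One molecule goes in on the left of the drawing, so there are no two partners to keep apart and no complex of two to count from. The path itself has a starting point of its own. Counted from there, the climb comes to a 27.9 kcal/mol barrier in electronic energy above the minimum at the reactant end of the path at ωB97M-V/def2-TZVP//B3LYP-D3(BJ)/def2-SVP in the gas phase.

Where does the step lead? The step has a reaction energy of 26.0 kcal/mol in electronic energy between the minima at the two ends of the path at ωB97M-V/def2-TZVP//B3LYP-D3(BJ)/def2-SVP in the gas phase. The path carries a reaction energy of 32.7 kcal/mol in electronic energy between the minima at the two ends of the path at B3LYP-D3(BJ)/def2-SVP in the gas phase.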